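`O=C(c1c([O:5][C@H:2]2[C@H:7]([CH2:3][CH2:1][CH2:4][CH2:8]2)[Cl:6])c(CC)c([nH]c1=O)C)OCC`

The part that moves is the carbon ring C2-C8-C4-C1-C3-C7, and you asked what it costs that ring to change shape. C2 bears O5, which links the ring to a pyridone carrying an ester, an ethyl and a methyl group, and C7 next to it bears Cl6. Here it is: `O=C(c1c([O:5][C@H:2]2[C@H:7]([CH2:3][CH2:1][CH2:4][CH2:8]2)[Cl:6])c(CC)c([nH]c1=O)C)OCC`. The step is a cyclohexane ring leaving its chair. In the chair, O5 on C2 is axial and Cl6 on C7 is equatorial. OrbMol v2 (a neural network potential) provided the energies and structures. From the chair the ring moves to a twist-boat. Whether this chair is the lower of the two was not computed.

The forecaster took the bare ring as a baseline and asked what the substituents changed. The axial oxygen was judged to cost the starting chair a little, its pyridone leaning over the ring toward the axial hydrogens, though the small oxygen link let the aromatic group rotate outward. Leaving the chair was thought to relieve some of those contacts, which put the end form a little below the bare-ring figure. The gauche oxygen and chlorine were seen to persist in the twist-boat, with room for their dihedral angle to open, while any weak attractions lost seemed minor, the aryl group being able to follow the ring. For the barrier, the forecaster pictured a half-chair with partial eclipsing, costly only if it fell on the C2-C7 bond, where oxygen and chlorine would be pressed together. The ring could put its flattening elsewhere, so the barrier was placed near the parent value, perhaps a little under it thanks to the relieved start strain.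

The zero is the starting form, with gas-phase electronic energy, unless noted. The calculation finds an 11.5 kcal/mol barrier in electronic energy. The barrier belongs to a single initial conformer. The forecast of 10.5 kcal/mol for the barrier in electronic energy proved 1.0 kcal/mol too low. The second minimum sits 7.0 kcal/mol above the first in electronic energy. The forecast of 4.6 kcal/mol for end minus start in electronic energy came out 2.4 kcal/mol too low. That leaves a return barrier of 4.5 kcal/mol in electronic energy. Thermal terms give a barrier of 11.5 kcal/mol in free energy at 298 K, low modes after Grimme. In free energy at 298 K, the end minus the start is 6.8 kcal/mol. The potential was built to copy ωB97M-V with def2-TZVPD. In the chair the ring's puckering amplitude is 0.57 Å, at the transition state 0.58 Å, in the twist-boat 0.78 Å. This is the first leg of a ring inversion; the way on to the other chair was not computed.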